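Question: for the ring closure `C[C:2](=[O:9])[C:8](C)=[C:1]=N>>[H]/N=[C:1]1/[O:9][C:2](C)=[C:8]1C`, what did a forecast made from the structures alone say about the barrier, the forming bond and the place of the transition state, and what does the calculation give?

The forecaster could see the two drawn structures, the list of bonds that change, and what was asked. It could see no energy, no length and no bond order. The reactant `C[C:2](=[O:9])[C:8](C)=[C:1]=N` carries a carbonyl group at C2, a methyl-bearing carbon C8 next to it, and then the cumulated carbon C1 that is doubly bonded to nitrogen. In the product `[H]/N=[C:1]1/[O:9][C:2](C)=[C:8]1C` the carbonyl oxygen O9 is joined to C1, so a ring of four atoms closes: C1, O9, C2 and C8. C1-O9 forms. As drawn, C2-O9 drops to a single bond, C2-C8 rises to a double bond, and C8-C1 drops to a single bond. C1 keeps its double bond to nitrogen.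

The forecaster reasoned that oxygen could attack C1 with a lone pair lying in the molecular plane while the pi bonds rearrange. It thought that this would spare the closure an orbital-symmetry penalty. Against that, the forecaster argued that the small ring with its exocyclic imine should be costly. It reasoned that C1 would be a weak electrophile because nitrogen donates into the cumulene. The forecaster concluded that the product would therefore lie above the reactant, and it inferred that the transition state should look like the product. It expected the forming bond to be stretched beyond a normal single bond between carbon and oxygen. The forecaster judged that the two methyl groups would change the result only slightly.

Now the calculation, geometry before energy. The saddle point has a single imaginary frequency of 443i cm-1, and along the path the bonds change in one stage. The new bond appears with C1-O9 measuring 1.94 Å at the transition state, to be set beside C1-O9 measuring 1.43 Å at the product end of the path. For the bond orders, by bond order is meant the Wiberg bond order in the IAO basis, by charge the IAO charge, at B3LYP-D3(BJ)/def2-SVP. The calculation gives a C1-O9 bond order of 0.41 at the transition state, and C1-O9 stands at 42% of its change in bond order. Around the rest of the ring it gives a C8-C1 bond order of 1.22, a C2-C8 bond order of 1.35 and a C2-O9 bond order of 1.37. The charges on the two atoms that join are 0.36 e on C1 and -0.46 e on O9.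

For the energies, energies are given in electronic energy at ωB97M-V/def2-TZVP//B3LYP-D3(BJ)/def2-SVP in the gas phase, unless something else is named, and a barrier is counted from the minimum at the reactant end of the path. The calculation gives a barrier of 27.3 kcal/mol in electronic energy above the minimum at the reactant end of the path at ωB97M-V/def2-TZVP//B3LYP-D3(BJ)/def2-SVP in the gas phase. Across the methods, the same saddle point gives a barrier in electronic energy above the minimum at the reactant end of the path in the gas phase of 27.3 kcal/mol at B3LYP-D3(BJ)/def2-SVP, 29.7 kcal/mol at M06-2X/def2-TZVP and 27.3 kcal/mol at ωB97M-V/def2-TZVP. For the closure as a whole it gives a reaction energy of 11.3 kcal/mol in electronic energy between the minima at the two ends of the path at ωB97M-V/def2-TZVP//B3LYP-D3(BJ)/def2-SVP in the gas phase.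

The verdicts come item by item. On the height of the climb: the blind forecast of 33.0 kcal/mol for the barrier in electronic energy above the minimum at the reactant end of the path at ωB97M-V/def2-TZVP//B3LYP-D3(BJ)/def2-SVP in the gas phase came out 5.7 kcal/mol too high. On the length of the new bond: the blind forecast of 1.80 Å for C1-O9 at the transition state came out 0.14 Å too short, which counts as a hit. On the place of the saddle point along the path: the blind forecast that the transition state would be late does not hold: the transition state is central.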